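Three bonds are at stake in `CO[C:4]#[CH:7].CCO[BH:5]OCC>>CCO[B:5](OCC)[C:4](OC)=[CH2:7]`: C4-B5 and C7-H5 form, and B5-H5 breaks. As drawn, from left to right, this step is a hydroboration of an alkyne by a free monomeric borane, boron and hydrogen adding to one side over four centres. The alkyne is methoxyacetylene, `CO[C:4]#[CH:7]`, a two-carbon chain with a triple bond between C4 and C7. C4 carries the methoxy group through its oxygen, and C7 is the terminal carbon with one hydrogen of its own. The borane is diethoxyborane, `CCO[BH:5]OCC`: B5 holds two ethoxy groups, each bound through oxygen, and H5 as its third substituent. Both reactants are drawn as neutral, separate molecules, and the borane has one boron atom. In the product, `CCO[B:5](OCC)[C:4](OC)=[CH2:7]`, C4 bears the methoxy group and B5 on one end of a C4-C7 double bond, and C7 is a methylene end with two hydrogens, the former H5 among them. B5 now has C4 in the place of H5 as its third substituent. Both barriers are electronic energies in the gas phase, counted from the separated molecules, on geometries from B3LYP-D3(BJ)/def2-SVP. Between B3LYP-D3(BJ)/def2-SVP and B3LYP-D3(BJ)/def2-TZVP this step's barrier moves by +6.3 kcal/mol: from 28.8 kcal/mol to 35.1 kcal/mol. Computed alike, 126 steps of its class show a median move of +4.9 kcal/mol; eight of ten are found in the span from +3.5 kcal/mol to +6.2 kcal/mol: this step lies over the upper end of that span. Take the barrier at B3LYP-D3(BJ)/def2-SVP of a next step computed alike and add the median of its class; the barrier at B3LYP-D3(BJ)/def2-TZVP should lie within 1.4 kcal/mol of that: among the steps counted the allowance covered eight of ten or more. With no median added, this step's two barriers, 28.8 kcal/mol and 35.1 kcal/mol, are 6.3 kcal/mol apart; counting the median in, the sum is 33.7 kcal/mol, the distance 1.4 kcal/mol: within the allowance; that allowance is the span's longer side from the median: a step can lie beyond the end nearer the median and within the allowance. The 126 steps counted include this step.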